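Bonds to make and break in `CC(=O)OC[C:3](=[CH2:6])[CH2:1][N+:2](C)(C)[O-:5]>>CC(=O)OC[C:3]([CH2:6][O:5][N:2](C)C)=[CH2:1]`: C6-O5 forms, C1-N2 breaks. As drawn, from left to right, this step is a [2,3]-Meisenheimer rearrangement of an allylic amine oxide. The reactant is overall neutral but carries two formal charges on neighbouring atoms: plus on N2, minus on O5. N2 has four partners: O5, C1 and two methyl groups. C1 is a methylene joining N2 to C3. C3 is an alkene carbon with a double bond to the terminal methylene C6, and its third partner is a methylene that carries the acetate ester group through the ester oxygen. In the product, O5 is bonded to C6 and N2 has three partners: O5 and the two methyl groups. Neither atom bears a formal charge there. C3-C1 rises to a double bond, C6-C3 drops to a single bond, and C1 ends as the terminal methylene.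

No structure was relaxed in a solvent model: each such model acts on the gas-phase geometries as they are; as its zero a barrier has the reactant at its lowest located minimum; the level is B3LYP-D3(BJ)/def2-SVP throughout, and the kind of energy is electronic. For this step a barrier of 19.6 kcal/mol in a conductor-like polarizable continuum model of acetonitrile stands beside one of 18.7 kcal/mol in the SMD (solvation model based on density) continuum model of acetonitrile; that makes a shift of -0.9 kcal/mol. Among the steps counted for the class, 89 in all, the shift of the barrier has -1.0 kcal/mol as its median and -1.5 kcal/mol to -0.8 kcal/mol as the span of eight in ten; this step is one of the counted; it lies within that span. If a further step of this class is in question, the barrier in the SMD model of acetonitrile is estimated as the one in the conductor-like model of acetonitrile less 1.0 kcal/mol, plus or minus 0.5 kcal/mol, the farthest that the span runs from its median; no error of a continuum model is in that margin, only the spread of the shift. For the step at hand, 19.6 kcal/mol less 1.0 kcal/mol gives 18.6 kcal/mol; the barrier computed in the SMD model of acetonitrile is 18.7 kcal/mol, a distance of 0.1 kcal/mol, inside the margin; without the 1.0 kcal/mol of the rule the gap is 0.9 kcal/mol. On the same geometries the more reliable ωB97M-V/def2-TZVP puts this step's gas-phase barrier 10.9 kcal/mol higher than B3LYP-D3(BJ)/def2-SVP does.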